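`C[C@@H:3]1[CH:8]=[C:1](OC(F)(F)F)[CH2:2][N:5]=[N:9]1>>C/[CH:3]=[CH:8]\[C:1](OC(F)(F)F)=[CH2:2].[N:5]#[N:9]`

`COC(OC)[C:1]1=[CH:8][C@@H:3](C)[N:9]=[N:5][CH2:2]1>>COC(OC)[C:1](/[CH:8]=[CH:3]\C)=[CH2:2].[N:9]#[N:5]`

The two reactions shown share their class: either one, taken from left to right as drawn, is a retro-Diels-Alder loss of dinitrogen from a 3,6-dihydropyridazine to a diene.

One group is all that changes from one structure to the other: C1 of the trifluoromethoxy member carries a trifluoromethoxy group, joined through its oxygen, and C1 of the dimethoxymethyl member carries a dimethoxymethyl group, joined through its central carbon. On the left-hand side of each reaction stands one molecule, a six-membered ring of four carbons and two nitrogens. On the right-hand side stand two molecules, an open-chain diene and dinitrogen. The labels run alike in both members, and the bond changes are the same. Two bonds break, C3-N9 and C2-N5, and the ring is gone. C3-C8 rises to a double bond, C1-C2 rises to a double bond, and C8-C1 drops to a single bond. N5-N9, double on the left, is triple on the right. On each side the changed group sits directly on C1, an atom whose bonds change. C1 stands next to C2, the carbon bonded to N5 on the left. The C3-N9 bond lies further off, with C8 between C1 and C3.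

The four numbers rest on the structures optimised at B3LYP-D3(BJ)/def2-SVP; what is compared throughout is the electronic reaction energy in the gas phase; two reaction energies within 1.0 kcal/mol of each other are too close to call; otherwise the more negative one is named as the lower; both reaction energies are defined alike: the difference between the separate, relaxed molecules of the two sides, with the left-hand side subtracted.

At B3LYP-D3(BJ)/def2-SVP, -31.4 kcal/mol is computed as the reaction energy of the trifluoromethoxy member, -28.3 kcal/mol as that of the dimethoxymethyl member: the trifluoromethoxy member is lower in reaction energy by 3.1 kcal/mol.

The trifluoromethoxy member has a reaction energy of -34.9 kcal/mol at ωB97M-V/def2-TZVP, the dimethoxymethyl member one of -33.1 kcal/mol; the two differ by 1.8 kcal/mol, with the trifluoromethoxy member the lower.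

The difference, the dimethoxymethyl member's reaction energy less the trifluoromethoxy member's, is what a formal exchange would cost or give: the dimethoxymethyl member's reaction forwards together with the trifluoromethoxy member's backwards.

From B3LYP-D3(BJ)/def2-SVP to ωB97M-V/def2-TZVP, -3.5 kcal/mol is the shift of the trifluoromethoxy member's reaction energy and -4.8 kcal/mol that of the dimethoxymethyl member's; the difference reads +3.1 kcal/mol at B3LYP-D3(BJ)/def2-SVP and +1.8 kcal/mol at ωB97M-V/def2-TZVP and so changes by 1.3 kcal/mol.

For 315 pairs from 253 reactions of the class, by size, reaction energies shift by 4.5 kcal/mol in the median and differences change by 0.5 kcal/mol; eight in ten differences change by no more than 1.2 kcal/mol; a lower member can be named at B3LYP-D3(BJ)/def2-SVP in 240 pairs: at ωB97M-V/def2-TZVP the same member is lower in 201, the other in none, and the call is too close in 39; this pair was itself counted.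

For one more pair from the class, no correction is applied: the difference at B3LYP-D3(BJ)/def2-SVP is taken over at ωB97M-V/def2-TZVP, and eight times out of ten that misses by 1.2 kcal/mol or less; the ranking is kept in 201 of 240 ranked pairs; the 0.5 kcal/mol of a difference compares with 4.5 kcal/mol for a reaction energy on its own: at least double; the accuracy of either level is not what these counts test.

In this pair the difference changes by 1.3 kcal/mol, outside the rule's 1.2 kcal/mol; at B3LYP-D3(BJ)/def2-SVP as at ωB97M-V/def2-TZVP, the lower reaction energy belongs to the trifluoromethoxy member.

How often such an estimate holds was counted on some computed cases of the class; for further cases it may hold less often.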